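The reaction `N/C(C[N:6]=[CH2:8])=N\O.[OH2:2]>>N/C(C[N:6]([OH:2])[CH3:8])=N\O` joins two molecules. In `N/C(C[N:6]=[CH2:8])=N\O` the nitrogen N6 is doubly bonded to the terminal methylene carbon C8, which bears nothing but its two hydrogens. On its other side N6 carries a saturated methylene group, and that carbon leads on to a carbon bearing an amino group and doubly bonded to a nitrogen with a hydroxyl group. This group is therefore one saturated carbon away from N6. The partner is water, `[OH2:2]`, with H2 bound to O2. In the product `N/C(C[N:6]([OH:2])[CH3:8])=N\O` the hydroxyl oxygen stands on nitrogen and the hydrogen on carbon. The bond C8-H2 forms, the bond N6-O2 forms, and the bond O2-H2 breaks, while C8-N6 drops to a single bond. The four reacting atoms H2, O2, N6 and C8 make up a ring of four atoms at the transition state.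

From the structures alone, the forecaster reasoned that this sense of addition would be the hard one. It reasoned that two atoms with lone pairs, O2 and N6, would have to be pushed against each other. The forecaster thought that the group beyond the saturated carbon could do nothing to help O2 attach to N6. A four-membered ring containing a hydrogen was expected to give poor orbital overlap, so the forecaster expected the climb to exceed that of an ordinary hydration. On timing, the forecaster argued that the contact of O2 with N6 should develop to begin with, so that O2-H2 would lengthen while H2 was still distant from C8. The bond C8-H2 was expected to close only beyond the saddle point. The forecaster judged the product to be a weak arrangement, so it expected a late transition state with the nitrogen-oxygen bond largely made. The path was therefore expected to run in two stages through a single saddle point.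

Two conventions come ahead of the numbers: energies are given in electronic energy at B3LYP-D3(BJ)/def2-SVP in the gas phase, unless something else is named, and a barrier is counted from the complex of the two partners. Further, by bond order is meant the Wiberg bond order in the IAO basis.

What matters at the top of the path is where H2 stands between O2 and C8, and how close O2 has come to N6. The calculation finds that at 42% of the stretch of the path in which the bonds change the electronic energy at B3LYP-D3(BJ)/def2-SVP in the gas phase is 82.7 kcal/mol above the complex of the two partners, with C8-H2 at 1.27 Å (bond order 0.54), N6-O2 at 2.03 Å (0.51), O2-H2 at 1.43 Å (0.31). This point is the saddle point itself, and the climb to it is a barrier in electronic energy above the complex of the two partners at B3LYP-D3(BJ)/def2-SVP in the gas phase that comes to 82.7 kcal/mol. With the energy taken again on the same geometry, the result is a barrier in electronic energy above the complex of the two partners at ωB97M-V/def2-TZVP//B3LYP-D3(BJ)/def2-SVP in the gas phase that comes to 87.2 kcal/mol. On the height of the climb, the blind forecast of 50.0 kcal/mol for the barrier in electronic energy above the complex of the two partners at B3LYP-D3(BJ)/def2-SVP in the gas phase was 32.7 kcal/mol too low. The blind forecast that the transition state would be late does not hold: judged by how far the bond changes have come, the transition state is central.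

Beyond the saddle point the thing to look at is the distance between N6 and O2, and what remains between O2 and H2. Near the product end, at 97% of the stretch of the path in which the bonds change the electronic energy at B3LYP-D3(BJ)/def2-SVP in the gas phase is 49.3 kcal/mol above the complex of the two partners, with C8-H2 at 1.09 Å (bond order 0.93), N6-O2 at 1.77 Å (0.86), O2-H2 at 2.08 Å (0.03).

Two questions about the course of the path remain. As to the sequence of the two bonds to H2, the blind forecast that O2-H2 would change before C8-H2 along the path has the numbers leaning in its favour: the bond orders at the saddle point put the breaking of O2-H2 ahead of the forming of C8-H2, though not by enough on every measure for a firm call. Regarding the shape of the path as a whole, the forecast that the path would run in two stages does not hold: along the path the bonds change in one stage.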